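The bonds to be made and broken are named by the labels of the reaction as drawn: `CC[S:2]C.Clc1ccc([C:4](=[O:9])[O:3][OH:5])cc1>>CC[S@:2](C)=[O:5].Clc1ccc([C:4]([OH:9])=[O:3])cc1`. As drawn, from left to right, this step is an oxidation of a sulfide or thiophene at sulfur by a peracid. Two bonds form, S2-O5 and H5-O9, and two break, O5-H5 and O5-O3. Two other bonds change their drawn order: O3-C4 rises to a double bond and C4-O9 drops to a single bond.

The sulfide is ethyl methyl sulfide, `CC[S:2]C`. Its S2 is a neutral, two-coordinate sulfur that carries an ethyl group and a methyl group and has no bond to oxygen. The peracid is `[O:9]=[C:4]([O:3][OH:5])c1ccc(Cl)cc1`. Its six-membered benzene ring bears chlorine para to the carbon that carries C4. C4 is bonded to that ring carbon, to the doubly bound O9 and to the singly bound O3. O3 is bonded in turn to O5, and O5 carries H5, the hydrogen of the peroxy group. Along the peracid, O9 and H5 stand at the two ends of the sequence O9, C4, O3, O5, H5. The ethyl group, the methyl group, the chlorine and the benzene ring take part in none of these bond changes.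

New in the first product is the S2-O5 double bond as drawn. S2 now bears the ethyl group, the methyl group and O5, and it is drawn with a defined configuration at sulfur. New in the second product is a carboxylic acid group, in which C4 bears O3 as its doubly bound oxygen and O9 as the hydroxyl oxygen that holds H5.

Electronic energies in the gas phase, barriers from the separated molecules; both levels on geometries from B3LYP-D3(BJ)/def2-SVP. The barrier of this step: 16.1 kcal/mol at M06-2X/def2-TZVP; 13.0 kcal/mol at ωB97M-V/def2-TZVP; the move, -3.1 kcal/mol. Over 68 steps of the class, computed alike, that change has a median of -3.1 kcal/mol; its middle eight tenths run from -3.6 kcal/mol to -2.9 kcal/mol: this step lies inside that span. What to allow for on a next step of this class computed alike: 0.5 kcal/mol around the barrier at M06-2X/def2-TZVP with the class's median added, as in eight of ten or more of these steps. For this step the sum is 13.0 kcal/mol and the barrier at ωB97M-V/def2-TZVP 13.0 kcal/mol: 0.0 kcal/mol apart, within the allowance; without the median added the miss is 3.1 kcal/mol; this step is itself among the 68 steps counted.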